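Start with the atoms that react, as drawn in `C[C:4]1=[N+:5]([O-:7])CCC1.C/[CH:3]=[CH:1]\C=O>>C[C@@:4]12CCC[N:5]1[O:7][C@@H:1](C=O)[C@H:3]2C`. In the ring molecule, C4 carries a methyl group and stands double-bonded to N5. N5 has a formal positive charge and carries O7, which has a formal negative charge. Three methylene groups run round the ring from N5 back to C4. In the open-chain molecule, C3 carries a methyl group and C1 a formyl group, and the two groups are drawn cis across the double bond C3-C1.

The step drawn here, read from left to right, is a 1,3-dipolar cycloaddition of a nitrone to an alkene.

The drawing pairs the ends. C4 meets C3, a carbon with a methyl group meeting another carbon with a methyl group, and C4-C3 forms. O7 meets C1, the carbon with the formyl group, and O7-C1 forms. C4-N5 drops to a single bond, and C3-C1 drops to a single bond. In `C[C@@H:3]1[C@H:1](C=O)[O:7][N:5]2CCC[C@@:4]12C` the charges on N5 and O7 are gone, and C4, N5, O7, C1 and C3 make up a new ring that shares C4-N5 with the old one. C4, C1 and C3 are stereocentres there. The calculated transition state is exo, with the formyl group s-cis to the double bond C3-C1.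

Two remarks on the numbers come next. The level is B3LYP-D3(BJ)/def2-SVP in the gas phase, the energies are given in electronic energy and a barrier is counted from the complex of the two partners, unless something else is named. By bond order is meant the Wiberg bond order in the IAO basis, by charge the IAO charge. C4-C3 and O7-C1 are the two bonds to watch on the climb. At 24% of the stretch of the path in which the bonds change, the electronic energy at B3LYP-D3(BJ)/def2-SVP in the gas phase is 13.4 kcal/mol above the complex of the two partners, with C4-C3 at 2.37 Å (bond order 0.17), O7-C1 at 2.42 Å (0.11).

Where on the path does the transition state lie? The transition state lies at 48% of the stretch of the path in which the bonds change. Early or late is judged here by the bond orders: on average the two forming bonds have come 43% of their way at the transition state (early under 40%, late over 60%), which makes it central; the place on the way, in per cent of the stretch, is a second measure.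

How high is that transition state? The climb comes out as a 19.6 kcal/mol barrier above the complex of the two partners, in electronic energy at B3LYP-D3(BJ)/def2-SVP in the gas phase. Beside it stands a 23.1 kcal/mol barrier above the complex of the two partners, in electronic energy at ωB97M-V/def2-TZVP//B3LYP-D3(BJ)/def2-SVP in the gas phase.

Do C4-C3 and O7-C1 change together or one after the other? Along the path C4-C3 changes before O7-C1. In the calculation, C4-C3 has made half of its change by 46% of the stretch of the path in which the bonds change, and O7-C1 has made half of its change by 66% of that stretch. The path has a single stage.

Look once more at C4-C3 and O7-C1. At 50% of the stretch of the path in which the bonds change, the electronic energy at B3LYP-D3(BJ)/def2-SVP in the gas phase is 19.5 kcal/mol above the complex of the two partners, with C4-C3 at 1.97 Å (bond order 0.54), O7-C1 at 2.22 Å (0.31). At 50% of that stretch the path is not yet at its end: the energy there lies 26.1 kcal/mol above the minimum at the product end of the path. The step has a reaction energy of -6.6 kcal/mol between the minima at the two ends of the path, in electronic energy at B3LYP-D3(BJ)/def2-SVP in the gas phase. This step's reaction energy is better taken from ωB97M-V/def2-TZVP, which on the same geometries gives -16.6 kcal/mol.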